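The bonds to be made and broken can be read off `c1ccc([C@H:9]([CH:6]=[CH2:3])[O:5][C:1]#[N:4])cc1>>c1ccc(/[CH:9]=[CH:6]\[CH2:3][N:4]=[C:1]=[O:5])cc1`: N4-C3 has to form and O5-C9 has to break.

As drawn, from left to right, this step is a [3,3]-sigmatropic rearrangement of an allylic cyanate or thiocyanate to an isocyanate or isothiocyanate.

What is the starting molecule? It is an allylic cyanate. C9 is a stereocentre, drawn with one defined configuration, and it bears a hydrogen, the phenyl ring, the vinyl group and O5. The vinyl group consists of C6, with one hydrogen, doubly bonded to C3, a methylene end. O5 links C9 to C1, and C1 is triply bonded to the terminal N4.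

Which atoms react? They run as one chain in the reactant: N4, C1, O5, C9, C6, C3. At the saddle point the reacting atoms form a ring of six atoms. The phenyl ring on C9 stands on the list of no bond change.

Which bonds change their order? There are four of them, and none is made or broken outright. C9-C6 rises to a double bond. C6-C3 drops to a single bond. N4-C1 drops to a double bond. C1-O5 rises to a double bond.

Do any hydrogens move? None does. Reactant and product hold the same atoms, and C9, C6 and C3 keep the one, one and two hydrogens that they carry as drawn.

What is new in the product? It is an isocyanate, and its nitrogen N4 now bears the methylene C3. The stereocentre at C9 is gone: C9 bears the phenyl ring and one hydrogen on a new carbon-carbon double bond, drawn Z.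

Both barriers are electronic energies in the gas phase, counted from the reactant at its lowest located minimum, on geometries from B3LYP-D3(BJ)/def2-SVP.

At M06-2X/def2-TZVP this step's barrier is 19.8 kcal/mol, at ωB97M-V/def2-TZVP 18.1 kcal/mol: a move by -1.7 kcal/mol.

That move has a median of -2.2 kcal/mol in its class (165 steps computed alike) and runs from -2.8 kcal/mol to -1.1 kcal/mol in eight of ten: this step lies inside that span.

For a next step of this class computed alike: add the class's median to the barrier at M06-2X/def2-TZVP and allow for 1.1 kcal/mol: so near the sum came to the barrier at ωB97M-V/def2-TZVP in eight of ten or more of these steps.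

This step's own sum, 17.6 kcal/mol, misses its barrier at ωB97M-V/def2-TZVP by 0.5 kcal/mol: within the allowance.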